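`CO/[CH:6]=[CH:3]/[CH2:7][B:5](OC)OC.FC[CH:4]=[O:1]`

Three bonds are your concern here, C6-C4, B5-O1 and C7-B5, and you can find them all in the step as drawn: `CO/[CH:6]=[CH:3]/[CH2:7][B:5](OC)OC.FC[CH:4]=[O:1]>>CO[C@@H:6]([CH:3]=[CH2:7])[C@@H:4](CF)[O:1][B:5](OC)OC`. The step drawn here, read from left to right, is an allylboration of an aldehyde.

What do you have on the left? One molecule is a chain of three carbons, C6, C3 and C7, with a double bond between C6 and C3. C6 carries a methoxy group, and C7 is a methylene carbon bonded to boron, B5, which bears two methoxy groups of its own. Across the double bond, the methoxy group and C7 stand trans as drawn. The other molecule is fluoroacetaldehyde: C4 is the carbonyl carbon, double-bonded to O1, and it carries one hydrogen and a fluoromethyl group.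

What is new on the right? C6-C4 forms, a new carbon-carbon bond, and B5-O1 forms, while C7-B5 breaks: boron passes from C7 to O1. C3-C7 rises to a double bond, and C6-C3 drops to a single bond. O1-C4 drops to a single bond. You now have one product molecule, a borate ester in which B5 holds three oxygens, O1 and the two methoxy oxygens. C6 carries hydrogen, methoxy, C4 and a vinyl group made of C3 and C7. C4 carries hydrogen, the fluoromethyl group, O1 and C6. Both are stereocentres, each with its configuration as drawn.

A reaction energy is the difference between the separate, relaxed molecules of the two sides; the geometries come from B3LYP-D3(BJ)/def2-SVP and stay the same at both levels; electronic energies in the gas phase are used throughout. This step's reaction energy reads -40.2 kcal/mol at B3LYP/def2-SVP and -47.2 kcal/mol at B3LYP-D3(BJ)/def2-SVP; the shift is -7.0 kcal/mol. For this class (98 counted steps), the median shift is -5.9 kcal/mol, with eight of ten between -7.0 kcal/mol and -4.7 kcal/mol; this step is among those counted and lies at the lower end of that span. For a further step in this class, the estimate of the reaction energy at B3LYP-D3(BJ)/def2-SVP is the value at B3LYP/def2-SVP less 5.9 kcal/mol; the margin is 1.2 kcal/mol, that span's farthest reach from its median; the margin is on the shift between the two levels alone, not on how accurate either level is. On this step: -40.2 kcal/mol less 5.9 kcal/mol gives -46.1 kcal/mol, where B3LYP-D3(BJ)/def2-SVP gives -47.2 kcal/mol, 1.1 kcal/mol away, inside the margin.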